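`[H]/N=[C:6](\C)[CH:2](C)[C-:4]=[NH2+:9]`

Student: How close can one come to the barrier and the transition-state geometry of this rearrangement from the drawn structures alone?

Let me answer by walking through one attempt. The forecaster thought at once of a shift of the imine carbon from one carbon to its neighbour. The forecaster pictured C4 as an internal nucleophile that would attack C6. It reasoned that the reacting atoms would pass through a three-membered arrangement on the way.

Before we go on with that reasoning, look at what the drawing itself says. The reactant is `[H]/N=C(\C)C(C)[C-]=[NH2+]`, and with labels it reads `[H]/N=[C:6](\C)[CH:2](C)[C-:4]=[NH2+:9]`. C4 carries a formal negative charge and N9 a formal positive one. C6 is the imine carbon, and it is bonded to C2, which also holds a methyl group and a hydrogen. The product is `[H]/N=[C:6](C)/[C:4]([NH2:9])=[CH:2]/C`, a neutral molecule. Between the two drawings, C4-C6 forms and C6-C2 breaks. C4-C2 rises to a double bond, and C4-N9 drops to a single bond. C2, C4 and C6 are the three ring atoms of the transition state.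

Now the rest of the forecast. The forecaster reasoned that the loss of the separated charges should release a great deal of energy. It reasoned that the conjugated neutral product would add to that driving force. The forecaster concluded that such a step should have its transition state on the reactant side. It thought that C6 would accept the attack readily, and that the imine nitrogen could take up electron density for a moment. The forecaster held that the substituents on C2 would offer no great resistance. On the barrier, it expected an easy climb. On the geometry, it expected the new bond to be still long at the saddle point, and it expected the old bond to be stretched only slightly beyond a normal single bond.

What does the calculation give? Start with the geometry. The saddle point shows lengths of 1.75 Å for C4-C6 and 1.77 Å for C6-C2 at the transition state, and it carries a single imaginary frequency of 535i cm-1. For reference, the calculation gives C6-C2 at 1.53 Å at the reactant end of the path and C4-C6 at 1.50 Å at the product end of the path.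

To judge how far each bond has come, a convention is needed: by bond order is meant the Wiberg bond order in the IAO basis, by charge the IAO charge, at B3LYP-D3(BJ)/def2-SVP. The calculation finds C4-C6 with a bond order of 0.59 at the transition state and C6-C2 with a bond order of 0.58. Expressed as progress, on average the two forming and breaking bonds stand at 49% of their change in bond order. As to the course of the path, the path runs in one stage.

Then the energies, and again a convention comes in: what follows is electronic energy at ωB97M-V/def2-TZVP on geometries from B3LYP-D3(BJ)/def2-SVP in the gas phase wherever nothing else is named, with each barrier counted from the minimum at the reactant end of the path. For the climb the calculation gives a barrier of 31.4 kcal/mol in electronic energy above the minimum at the reactant end of the path at ωB97M-V/def2-TZVP//B3LYP-D3(BJ)/def2-SVP in the gas phase. For the whole step it gives a reaction energy of -33.6 kcal/mol in electronic energy between the minima at the two ends of the path at ωB97M-V/def2-TZVP//B3LYP-D3(BJ)/def2-SVP in the gas phase.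

That leaves the guesses, one at a time. On the height of the climb, the blind forecast of 12.0 kcal/mol for the barrier in electronic energy above the minimum at the reactant end of the path at ωB97M-V/def2-TZVP//B3LYP-D3(BJ)/def2-SVP in the gas phase came out 19.4 kcal/mol too low. On the forming bond, the blind forecast of 2.05 Å for C4-C6 at the transition state came out 0.30 Å too long. On the breaking bond, the forecast of 1.65 Å for C6-C2 came out 0.12 Å too short, which counts as a hit. On the place of the saddle point along the path, the blind forecast that the transition state would be early does not hold: this is a central transition state.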